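Bonds to make and break, by label, in `C[C:8](C)=[CH:7]N.C[CH2:5][O:2]N>>C[C:8](C)([O:2]N)[C@H:7](N)[CH2:5]C`: C5-C7, O2-C8 and C5-O2, with C8-C7 as the double bond that takes part. The bonds that change in this step: a carbon-carbon bond forms, a carbon-oxygen bond forms, a carbon-oxygen bond breaks and a carbon-carbon double bond becomes a single bond; the members of its class, steps that start from two molecules, drawn from a public data set and recomputed here, share this pattern. For the class it counts which bonds change and which of them share an atom, nothing else in the molecules; no member has more than 10 non-hydrogen atoms.

One molecule is an enamine: C7 carries one hydrogen and an amino group, C8 carries two methyl groups, and a double bond joins C7 and C8. The other molecule is ethoxyamine: C5 carries a methyl group and two hydrogens, and O2 stands between C5 and the nitrogen of an amino group. The reacting atoms are C5 and O2 on one partner, C7 and C8 on the other. C5-O2 breaks, which parts the ethyl group from O2. C5-C7 forms at the carbon that holds the amino group. O2-C8 forms at the carbon that holds the two methyl groups. C8-C7 drops to a single bond. At the saddle point C5, C7, C8 and O2 form a ring of four atoms. In the product C7 bears hydrogen, an amino group, the ethyl group and C8, and it is drawn as a stereocentre of one defined configuration. C8 now bears two methyl groups, C7 and the oxygen O2 with its amino group.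

Both barriers count from the separated molecules, at B3LYP-D3(BJ)/def2-SVP, with geometries and harmonic frequencies of that level, as ideal gases at 298.15 K and 1 atm each; in this class two molecules meet at the saddle point. Three terms lead from the electronic barrier to the free energy of activation: zero-point energy, thermal enthalpy, and minus the temperature times the entropy, each as a change. In free energy the barrier of this step reads 80.4 kcal/mol, in electronic energy 70.2 kcal/mol: they differ by the correction, +10.2 kcal/mol. By itself the entropy term is +11.8 kcal/mol: two molecules that moved freely are one unit at the saddle point, and that motion is now vibration. In the 170 steps counted for this class the median correction is +12.6 kcal/mol, four in five from +9.8 kcal/mol to +14.2 kcal/mol; this step's correction lies inside that range. With 12.6 kcal/mol added, the electronic barrier met the barrier in free energy within 2.8 kcal/mol in at least four of five counted steps; the same serves for a further step of the class. On this step the rule predicts 82.8 kcal/mol, the calculation finds 80.4 kcal/mol, 2.4 kcal/mol away, inside the margin.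

How often such an estimate holds was counted on some computed cases of the class; for further cases it may hold less often.

B3LYP-D3(BJ)/def2-SVP puts this step's electronic barrier too low: on the same geometries ωB97M-V/def2-TZVP gives 80.2 kcal/mol.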